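`C1CC1[NH2+:9][BH3-:8].C[CH:1]=[O:4]`

What sits on the reacting atoms? N9 carries a cyclopropyl ring, the hydrogen H9, a second hydrogen and the boron B8, and it bears a formal positive charge. B8 carries H8 and two further hydrogens, and it bears a formal negative charge. On the other side stands an aldehyde: C1 holds a methyl group and a hydrogen and is double-bonded to O4. The reaction as drawn is `C1CC1[NH2+:9][BH3-:8].C[CH:1]=[O:4]>>C1CC1[NH:9][BH2:8].C[CH2:1][OH:4]`. The step drawn here, read from left to right, is a transfer of two hydrogens from an amine borane to a carbonyl group. Reading the two sides against each other, H9-O4 and H8-C1 form, while H9-N9 and B8-H8 break.

What could be said from this alone? The forecaster reasoned that hydride delivery from boron to a polarized carbonyl was intrinsically easy. It reasoned that the proton would pass to oxygen in concert. The forecaster judged that the cost lay in reorganizing the bonds and in bringing a neutral aldehyde into a compact arrangement. The forecaster thought the cyclopropyl group would neither hinder nor help much. It expected the methyl group on C1 to raise the barrier slightly. For the reaction energy the forecaster expected two contributions: a carbonyl turning into an alcohol, and a dative boron-nitrogen single bond turning into a short, partly double one. It reasoned that both would run downhill.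

What has to be fixed before any height means anything? The kind of energy and the zero. For this step, unless something else is named, an energy here is an electronic energy at ωB97M-V/def2-TZVP on geometries from B3LYP-D3(BJ)/def2-SVP in the gas phase, and a barrier is counted from the separated molecules. How high, then, is the saddle point? The calculation finds a 4.7 kcal/mol barrier in electronic energy above the separated molecules at ωB97M-V/def2-TZVP//B3LYP-D3(BJ)/def2-SVP in the gas phase. The blind forecast of 22.0 kcal/mol for the barrier in electronic energy above the separated molecules at ωB97M-V/def2-TZVP//B3LYP-D3(BJ)/def2-SVP in the gas phase lies 17.3 kcal/mol over the calculated value.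

Is that electronic figure the only barrier worth quoting? Each further kind of energy has to be looked at in turn. Zero-point energy brings a 4.4 kcal/mol barrier in electronic energy with zero-point energy above the separated molecules at ωB97M-V/def2-TZVP//B3LYP-D3(BJ)/def2-SVP in the gas phase. The enthalpy of activation is the enthalpy of the saddle point minus that of the separated molecules, so it holds the zero-point and thermal terms of both. For this quantity the saddle point has a 3.5 kcal/mol barrier in enthalpy above the separated molecules at ωB97M-V/def2-TZVP//B3LYP-D3(BJ)/def2-SVP in the gas phase. And free energy? The harmonic treatment yields a 16.8 kcal/mol barrier in free energy (harmonic, 1 atm) above the separated molecules at ωB97M-V/def2-TZVP//B3LYP-D3(BJ)/def2-SVP in the gas phase. Treating the low modes after Grimme brings a 17.0 kcal/mol barrier in free energy (low modes after Grimme, 1 atm) above the separated molecules at ωB97M-V/def2-TZVP//B3LYP-D3(BJ)/def2-SVP in the gas phase. Does the standard state matter? With the other standard state, the harmonic treatment has a 14.9 kcal/mol barrier in free energy (harmonic, 1 M) above the separated molecules at ωB97M-V/def2-TZVP//B3LYP-D3(BJ)/def2-SVP in the gas phase. The same change, with the low modes after Grimme, leaves a 15.1 kcal/mol barrier in free energy (low modes after Grimme, 1 M) above the separated molecules at ωB97M-V/def2-TZVP//B3LYP-D3(BJ)/def2-SVP in the gas phase.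

Where does the step lead? The step ends with a reaction energy in electronic energy between the minima at the two ends of the path at ωB97M-V/def2-TZVP//B3LYP-D3(BJ)/def2-SVP in the gas phase that comes to -16.3 kcal/mol. Beside it stands a reaction energy in electronic energy between the minima at the two ends of the path at B3LYP-D3(BJ)/def2-SVP in the gas phase that comes to -15.8 kcal/mol. Next comes a reaction energy in electronic energy between the separate, relaxed molecules of the two sides at ωB97M-V/def2-TZVP//B3LYP-D3(BJ)/def2-SVP in the gas phase that comes to -21.7 kcal/mol. The blind forecast of -22.0 kcal/mol for the reaction energy in electronic energy between the separate, relaxed molecules of the two sides at ωB97M-V/def2-TZVP//B3LYP-D3(BJ)/def2-SVP in the gas phase lies 0.3 kcal/mol under the calculated value and counts as a hit.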